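`C=C/[CH:8]=[N+:4](/C)[O-:3].C[C:1](C)=[CH:9]C(F)(F)F`

One group changes between the two reactions: the trifluoromethyl group on C9 of `C[C:1](C)=[CH:9]C(F)(F)F` is replaced by the trifluoroacetyl group in `C[C:1](C)=[CH:9]C(=O)C(F)(F)F`. Everything else stays as it is, including the other reactant, `C=C/[CH:8]=[N+:4](/C)[O-:3]`.

The reaction as drawn for the trifluoromethyl member is `C=C/[CH:8]=[N+:4](/C)[O-:3].C[C:1](C)=[CH:9]C(F)(F)F>>C=C[C@@H:8]1[N:4](C)[O:3][C:1](C)(C)[C@H:9]1C(F)(F)F`. Two bonds form, C8-C9 and O3-C1, and the product holds a ring of five atoms. The varied group therefore sits directly on an atom that gains a bond. Three questions are open. How high is the barrier with each group? How far has each new bond come at each transition state? Where does charge sit on the reacting atoms?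

The barrier comes first. Unless something else is named, an energy here is an electronic energy at ωB97M-V/def2-TZVP on geometries from B3LYP-D3(BJ)/def2-SVP in the gas phase and a barrier is counted from the separated molecules. From the trifluoromethyl member to the trifluoroacetyl member the barrier in electronic energy above the separated molecules at ωB97M-V/def2-TZVP//B3LYP-D3(BJ)/def2-SVP in the gas phase goes down by 6.7 kcal/mol, from 11.9 kcal/mol to 5.2 kcal/mol.

Now the two transition states. The one of the trifluoromethyl member is endo, and the one of the trifluoroacetyl member is endo and s-cis. Bond orders are Wiberg bond orders in the IAO basis and charges are IAO charges, at B3LYP-D3(BJ)/def2-SVP.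

The bond to ask about is C8-C9, on the atom that carries the changed group, and its measure is O3-C1. O3-C1 and C8-C9 are about equally far along at the transition state of the trifluoromethyl member. At the transition state of the trifluoroacetyl member, O3-C1 is further along than C8-C9.

How evenly do the two bonds change? The synchronicity at the transition state of the trifluoromethyl member, 0.96, is larger than that at the transition state of the trifluoroacetyl member, 0.59.

How far have they come on average? The mean share of their change in bond order that the two forming bonds have made at the transition state of the trifluoroacetyl member, 49%, is larger than that at the transition state of the trifluoromethyl member, 43%. For the place of the saddle point on the path, the transition state is central in both members.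

Where does the step end? The reaction energy in electronic energy between the separate, relaxed molecules of the two sides at ωB97M-V/def2-TZVP//B3LYP-D3(BJ)/def2-SVP in the gas phase for the trifluoromethyl member, -33.3 kcal/mol, is lower than that for the trifluoroacetyl member, -25.8 kcal/mol.

The charges remain, beginning on the atom that bears the changed group. C9 carries a charge of -0.27 e on C9 at the transition state of the trifluoromethyl member, and in the trifluoroacetyl member it carries a charge of -0.29 e on C9 at the transition state of the trifluoroacetyl member. At C8, the atom that bonds to C9, the charge on C8 at the transition state of the trifluoroacetyl member, 0.02 e, is more positive than that at the transition state of the trifluoromethyl member, -0.02 e. At C1, the other alkene carbon, the charge on C1 at the transition state of the trifluoroacetyl member, 0.19 e, is more positive than that at the transition state of the trifluoromethyl member, 0.13 e. At O3, the atom that bonds to C1, the charge on O3 at the transition state of the trifluoromethyl member, -0.42 e, is more negative than that at the transition state of the trifluoroacetyl member, -0.36 e.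

Does the charge on O3 go along with the barrier here?

In this pair the lower barrier in electronic energy above the separated molecules at ωB97M-V/def2-TZVP//B3LYP-D3(BJ)/def2-SVP in the gas phase goes with the less negative charge on O3 at the transition state.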